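`C[c:8]1[n:2][n:10][cH:1][n:7][n:4]1.[CH:5]#[CH:3]>>C[C@@:8]12[N:2]=[N:10][C@@H:1]([N:7]=[N:4]1)[CH:3]=[CH:5]2`

`C[c:8]1[n:2][n:10][cH:1][n:7][n:4]1.CC(C)(C)[C:3]#[CH:5]>>CC(C)(C)[C:3]1=[CH:5][C@@:8]2(C)[N:2]=[N:10][C@@H:1]1[N:7]=[N:4]2`

Taken from left to right as drawn, each of the two reactions is a Diels-Alder reaction of an azine with an alkyne.

The single change between the two reactions is the group on C3 of the alkyne: the hydrogen member has a hydrogen atom there, the tert-butyl member a tert-butyl group. On the left-hand side of each reaction stand two molecules: the alkyne, with its triple bond C5-C3, and a six-membered ring of four nitrogen atoms and two carbon atoms, in which C8 carries a methyl group and C1 a hydrogen atom. On the right-hand side stands one molecule, a bicycle with C8 and C1 as bridgeheads, joined by three bridges of two atoms each: N2-N10, N4-N7 and C5-C3. In both members the right-hand side has two bonds that the left-hand side lacks, C8-C5 and C1-C3, and no bond between two atoms is gone. C5-C3 is a double bond on the right-hand side, as are N2-N10 and N4-N7, while C8-N2, C8-N4, C1-N7 and C1-N10 are single bonds there. The changed group sits directly on C3 on both sides, and C3 is itself one of the atoms whose bonds change: an alkyne carbon on the left-hand side, and on the right-hand side the carbon of the C5-C3 double bond that is bonded to C1.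

Which member has the lower, that is the more negative, reaction energy is said only for differences above 1.0 kcal/mol; reactants and products keep the structures optimised at B3LYP-D3(BJ)/def2-SVP, at whichever level their energy is computed; both reaction energies are defined alike: the difference between the separate, relaxed molecules of the two sides, with the left-hand side subtracted; the reaction energies compared are electronic ones, for the gas phase.

For the reaction energy at B3LYP-D3(BJ)/def2-SVP the calculation returns -41.8 kcal/mol for the hydrogen member and -40.6 kcal/mol for the tert-butyl member, so that the hydrogen member lies 1.2 kcal/mol lower.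

Taken at ωB97M-V/def2-TZVP, the reaction energy is -40.6 kcal/mol in the hydrogen member's case and -40.3 kcal/mol in the tert-butyl member's: too close to call, the difference being 0.3 kcal/mol.

On paper, the tert-butyl member's reaction forwards and the hydrogen member's backwards add up to an exchange, whose energy is the tert-butyl member's reaction energy less the hydrogen member's.

On going from B3LYP-D3(BJ)/def2-SVP to ωB97M-V/def2-TZVP the reaction energy of the hydrogen member shifts by +1.2 kcal/mol, the one of the tert-butyl member by +0.3 kcal/mol; the difference reads +1.2 kcal/mol at B3LYP-D3(BJ)/def2-SVP and +0.3 kcal/mol at ωB97M-V/def2-TZVP and so changes by 0.9 kcal/mol.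

For 100 counted pairs from 84 reactions of the class, 0.9 kcal/mol is the median size of a difference's change, 1.0 kcal/mol that of a reaction energy's shift; in eight pairs out of ten the change is 1.2 kcal/mol or less; a lower member is named at B3LYP-D3(BJ)/def2-SVP in 82 pairs; at ωB97M-V/def2-TZVP that member stays lower in 71, gives way in none, and the call is too close in 11; the pairs counted for the class include this pair.

If a pair is a new one of this class, the difference at B3LYP-D3(BJ)/def2-SVP is kept as the estimate at ωB97M-V/def2-TZVP, with 1.2 kcal/mol either way covering eight cases out of ten; in 71 of the 82 ranked pairs the lower member stays the same; for a single reaction energy the median shift is 1.0 kcal/mol: above a difference's 0.9 kcal/mol, yet under twice that; the accuracy of either level is not what these counts test.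

Held against that rule, this pair's difference changes by 0.9 kcal/mol, within the rule's 1.2 kcal/mol; the ranking that can be given at B3LYP-D3(BJ)/def2-SVP, with the hydrogen member lower, is too close to call at ωB97M-V/def2-TZVP.

How often such an estimate holds was counted on some computed cases of the class; for further cases it may hold less often.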